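What sits on the reacting atoms? In `C[Si](C)(C)[CH:6]=[N+:3]=[N-:2]` the carbon C6 bears a trimethylsilyl group and one hydrogen, and it is joined through N3 to the terminal nitrogen N2. In `C[C:5]1=[CH:4]C(=O)OC1=O` the double bond C5-C4 lies inside a five-membered anhydride ring. C5 bears a methyl group and C4 a hydrogen, and each of them has a carbonyl carbon as its ring neighbour.

Which bonds must change to reach `C[Si](C)(C)[C@@H:6]1[N:3]=[N:2][C@@H:4]2C(=O)OC(=O)[C@:5]12C`? C6-C5 forms and N2-C4 forms. C5-C4 drops to a single bond, and C6-N3 drops to a single bond. The reacting atoms C6, N3, N2, C4 and C5 make up a ring of five atoms at the transition state. In the product C5 carries four carbon neighbours, one of them the silyl-bearing C6.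

How high would one place the barrier from the structures alone? The forecaster reasoned that the two carbonyl groups beside the double bond should make the anhydride a good partner for a nucleophilic diazo carbon. It reasoned that joining the silyl-bearing carbon to the methyl-bearing carbon should cost something in return. A moderate barrier was therefore expected.

And the reaction energy? The forecaster argued that two pi bonds would be exchanged for two sigma bonds, so that the energy should be clearly negative. It thought that the fused bicyclic frame and the tightly packed groups at C5 and C6 would take part of that gain away.

An energy needs a convention to be quoted in: energies are given in electronic energy at ωB97M-V/def2-TZVP//B3LYP-D3(BJ)/def2-SVP in the gas phase, unless something else is named, and a barrier is counted from the separated molecules. For the climb to the saddle point the calculation gives an 11.5 kcal/mol barrier in electronic energy above the separated molecules at ωB97M-V/def2-TZVP//B3LYP-D3(BJ)/def2-SVP in the gas phase. On the height of that climb, the blind forecast of 13.0 kcal/mol for the barrier in electronic energy above the separated molecules at ωB97M-V/def2-TZVP//B3LYP-D3(BJ)/def2-SVP in the gas phase came out 1.5 kcal/mol too high, which counts as a hit.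

What lies on the far side? The fused product comes with a -26.1 kcal/mol reaction energy in electronic energy between the separate, relaxed molecules of the two sides at ωB97M-V/def2-TZVP//B3LYP-D3(BJ)/def2-SVP in the gas phase. The blind forecast of -30.0 kcal/mol for the reaction energy in electronic energy between the separate, relaxed molecules of the two sides at ωB97M-V/def2-TZVP//B3LYP-D3(BJ)/def2-SVP in the gas phase came out 3.9 kcal/mol too low.

What do other levels make of the same geometries? Set side by side, with the saddle point and the minima on both sides kept as optimised at B3LYP-D3(BJ)/def2-SVP, the barrier in electronic energy above the separated molecules in the gas phase comes to 6.0 kcal/mol at B3LYP-D3(BJ)/def2-SVP, 13.5 kcal/mol at M06-2X/def2-TZVP, 5.0 kcal/mol at PBE0-D3(BJ)/def2-SVP, 9.4 kcal/mol at ωB97X-D/def2-SVP and 11.5 kcal/mol at ωB97M-V/def2-TZVP. Against the geometry's own level, in electronic energy in the gas phase, the change from B3LYP-D3(BJ)/def2-SVP to ωB97X-D/def2-SVP//B3LYP-D3(BJ)/def2-SVP raises the barrier, counted from the separated molecules, by 3.3 kcal/mol. Likewise, in electronic energy in the gas phase, the change from B3LYP-D3(BJ)/def2-SVP to M06-2X/def2-TZVP//B3LYP-D3(BJ)/def2-SVP raises the barrier, counted from the separated molecules, by 7.4 kcal/mol.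

What does a surrounding medium do to the barrier? For the first of the two continuum models, going from the gas phase to a conductor-like polarizable continuum model of toluene at B3LYP-D3(BJ)/def2-SVP, in electronic energy, moves the barrier, counted from the separated molecules, by 0.2 kcal/mol, which counts as about the same. For the second, going from the gas phase to a conductor-like polarizable continuum model of acetonitrile at B3LYP-D3(BJ)/def2-SVP, in electronic energy, moves the barrier, counted from the separated molecules, by 0.6 kcal/mol, which counts as about the same.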